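The phenyl ring of `c1ccc([N-:5][N+:2]#[CH:8])cc1` sits on N5, which carries a formal negative charge. N5 is bonded to N2, which carries a formal positive charge, and N2 is joined by a triple bond to C8, a carbon that holds one hydrogen and no other group. In `COC(=O)OC[C:6]#[CH:3]` the triple bond runs between C3 and C6: C3 is the terminal carbon and holds one hydrogen, while C6 holds a methylene group, and that methylene group leads through oxygen to a carbonate group that ends in a methoxy group. The step as drawn is `c1ccc([N-:5][N+:2]#[CH:8])cc1.COC(=O)OC[C:6]#[CH:3]>>COC(=O)OC[c:6]1[cH:8][n:2][n:5](-c2ccccc2)[cH:3]1`. The step drawn here, read from left to right, is a 1,3-dipolar cycloaddition of a nitrile imine to an alkyne. Reading the two sides against each other gives the new connections. Two bonds form, C8-C6 and N5-C3. Each joins an end of the three-atom chain C8, N2, N5 to an end of the triple bond between C3 and C6. The ring drawn in `COC(=O)OC[c:6]1[cH:8][n:2][n:5](-c2ccccc2)[cH:3]1` therefore has five atoms, which run around it as C8, N2, N5, C3, C6. On that ring the phenyl ring remains on N5, the methylene group remains on C6, and C8 and C3 each keep their hydrogen. The formal charges on N5 and N2 are absent from the drawn ring. The drawing also fixes the pairing: C8 meets C6, the carbon with the methylene group, and N5 meets C3, the carbon with the hydrogen. What the drawing leaves open is the energy along the way and the place of the transition state on the path. Barriers are counted from the complex of the two partners; unless something else is named they are given in electronic energy, in the gas phase, at B3LYP-D3(BJ)/def2-SVP. By bond order is meant the Wiberg bond order in the IAO basis. The account now runs from the reactant end toward the product end. Where does the transition state lie? The transition state comes at 22% of the stretch of the path in which the bonds change. The atoms to look at there are C8 with C6 and N5 with C3. Once 22% of the stretch of the path in which the bonds change lies behind, the electronic energy at B3LYP-D3(BJ)/def2-SVP in the gas phase has come to 12.9 kcal/mol above the complex of the two partners; C8-C6 measures 2.34 Å (bond order 0.22), N5-C3 measures 2.41 Å (0.19). How high does this transition state stand? The calculation gives a 12.9 kcal/mol barrier at B3LYP-D3(BJ)/def2-SVP in the gas phase, in electronic energy, above the complex of the two partners, and beside it stands a 13.5 kcal/mol barrier at ωB97M-V/def2-TZVP//B3LYP-D3(BJ)/def2-SVP in the gas phase, in electronic energy, above the complex of the two partners. Is this transition state early or late? Early or late is judged here by the bond orders: on average the two forming bonds have come 16% of their way at the transition state (early under 40%, late over 60%), which makes it early; the place on the way, in per cent of the stretch, is a second measure. Along the path the bonds change in one stage. The ring atoms C8, C6, N5 and C3 stay in view. How long are C8-C6 and N5-C3 beyond the crest? Once 76% of the stretch of the path in which the bonds change lies behind, the electronic energy at B3LYP-D3(BJ)/def2-SVP in the gas phase has come to 45.0 kcal/mol below the complex of the two partners; C8-C6 measures 1.52 Å (bond order 1.08), N5-C3 measures 1.82 Å (0.89). From the point at 76% of that stretch the energy has 57.7 kcal/mol yet to fall to the minimum at the product end of the path. The whole step has a reaction energy of -102.7 kcal/mol at B3LYP-D3(BJ)/def2-SVP in the gas phase, in electronic energy, between the minima at the two ends of the path.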